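`C[C:2](Cl)=[C:1]=O.CC(C)[CH:3]=[C:6]=O`

Let us begin with what is on the board. In the left-hand molecule C2 carries a methyl group and a chlorine, and it is doubly bonded to C1, which bears an oxygen. In the right-hand molecule C3 carries an isopropyl group and a hydrogen, and it is doubly bonded to C6, which bears the other oxygen. We write the reaction out in full: `C[C:2](Cl)=[C:1]=O.CC(C)[CH:3]=[C:6]=O>>CC(C)[C@@H:3]1[C:1](=O)[C@@:2](C)(Cl)[C:6]1=O`. The step drawn here, read from left to right, is a [2+2] cycloaddition of two ketenes to a cyclobutane-1,3-dione.

Reading across the arrow, we see that C2-C6 forms and C1-C3 forms, so the carbons C1, C2, C3 and C6 close into a ring of four atoms in the product. C2-C1 drops to a single bond, and so does C3-C6. Each of the carbonyl carbons C1 and C6 ends up bonded to both C2 and C3.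

Now we have questions for the calculation. How high is the barrier to this step? What is its reaction energy? And how far do those two numbers differ from level to level?

The saddle point and the minima on both sides are optimised at B3LYP-D3(BJ)/def2-SVP, and each further level we take up is a single point on those geometries. What follows is electronic energy at B3LYP-D3(BJ)/def2-SVP in the gas phase wherever nothing else is named, with each barrier counted from the separated molecules. For the step on the board, the geometry's own level gives a 14.1 kcal/mol barrier in electronic energy above the separated molecules at B3LYP-D3(BJ)/def2-SVP in the gas phase. Beside that barrier we write a -36.1 kcal/mol reaction energy in electronic energy between the separate, relaxed molecules of the two sides at B3LYP-D3(BJ)/def2-SVP in the gas phase.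

Let us take the levels in turn, starting with a new basis set. Here we find a 13.9 kcal/mol barrier in electronic energy above the separated molecules at B3LYP-D3(BJ)/6-31G(d)//B3LYP-D3(BJ)/def2-SVP in the gas phase. The two sides of the arrow now stand at a -37.0 kcal/mol reaction energy in electronic energy between the separate, relaxed molecules of the two sides at B3LYP-D3(BJ)/6-31G(d)//B3LYP-D3(BJ)/def2-SVP in the gas phase. Set against B3LYP-D3(BJ)/def2-SVP, B3LYP-D3(BJ)/6-31G(d)//B3LYP-D3(BJ)/def2-SVP moves the barrier, counted from the separated molecules, by 0.2 kcal/mol, which counts as about the same, both in electronic energy in the gas phase.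

Next we write up a level with a new name in both of its parts. What does it say about this saddle point? The answer is an 18.0 kcal/mol barrier in electronic energy above the separated molecules at M06-2X/6-311+G(d,p)//B3LYP-D3(BJ)/def2-SVP in the gas phase. For the whole step we note a -34.4 kcal/mol reaction energy in electronic energy between the separate, relaxed molecules of the two sides at M06-2X/6-311+G(d,p)//B3LYP-D3(BJ)/def2-SVP in the gas phase. Set against B3LYP-D3(BJ)/def2-SVP, M06-2X/6-311+G(d,p)//B3LYP-D3(BJ)/def2-SVP raises the barrier, counted from the separated molecules, by 3.9 kcal/mol, both in electronic energy in the gas phase.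

Two levels remain, one functional name with two basis sets. The first of the pair gives us a 17.7 kcal/mol barrier in electronic energy above the separated molecules at ωB97X-D/def2-SVP//B3LYP-D3(BJ)/def2-SVP in the gas phase. Its entry for the whole step is a -41.7 kcal/mol reaction energy in electronic energy between the separate, relaxed molecules of the two sides at ωB97X-D/def2-SVP//B3LYP-D3(BJ)/def2-SVP in the gas phase. Set against B3LYP-D3(BJ)/def2-SVP, ωB97X-D/def2-SVP//B3LYP-D3(BJ)/def2-SVP raises the barrier, counted from the separated molecules, by 3.6 kcal/mol, both in electronic energy in the gas phase.

The last column on the board carries a 20.7 kcal/mol barrier in electronic energy above the separated molecules at ωB97X-D/def2-TZVP//B3LYP-D3(BJ)/def2-SVP in the gas phase. Under it we put a -33.7 kcal/mol reaction energy in electronic energy between the separate, relaxed molecules of the two sides at ωB97X-D/def2-TZVP//B3LYP-D3(BJ)/def2-SVP in the gas phase. Set against B3LYP-D3(BJ)/def2-SVP, ωB97X-D/def2-TZVP//B3LYP-D3(BJ)/def2-SVP raises the barrier, counted from the separated molecules, by 6.6 kcal/mol, both in electronic energy in the gas phase.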